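`COC(=O)C[C:4](=[CH2:9])[N-:6][N+:1]#[C:7]C`

Which of C7-C9, C7-N1, C4-C9 and N6-C4 have to be made and which broken in this step?

Let us read it from the structures: `COC(=O)C[C:4](=[CH2:9])[N-:6][N+:1]#[C:7]C>>COC(=O)C[C:4]1=[N:6][N:1]=[C:7](C)[CH2:9]1`.

As drawn, from left to right, this step is a 1,5-electrocyclisation of an N-vinyl nitrile imine.

Begin with the one bond that is new on the product side: C7-C9 forms. In the reactant, C7 and C9 are the two ends of an open chain, with no bond between them. No bond between labelled atoms is gone outright, though three of them change as drawn. C7-N1 is a triple bond on the reactant side and a double bond on the product side. C4-C9 drops to a single bond, and N6-C4 rises to a double bond.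

Now the two molecules. The reactant is an open chain that carries two formal charges, minus on N6 and plus on N1. N6 is bonded to C4, and C9 is the terminal methylene carbon on C4. The product is a neutral five-membered ring with two adjacent nitrogens, N6 and N1, and with C9 as the ring methylene between C4 and C7. C7 carries a methyl group, and C9 carries two hydrogens. C4 carries a methylene group that links it to the methyl ester group.

Electronic energies in the gas phase are used throughout; one set of geometries, optimised at B3LYP-D3(BJ)/def2-SVP, serves both levels; a reaction energy is the difference between the reactant and the product, each at its lowest located minimum.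

From M06-2X/def2-TZVP to ωB97M-V/def2-TZVP this step's reaction energy goes from -46.5 kcal/mol to -52.1 kcal/mol: the reaction energy shifts by -5.6 kcal/mol.

For this class (133 counted steps), the same change of level shifts the reaction energy by -5.8 kcal/mol in the median, by -6.5 kcal/mol to -5.1 kcal/mol in eight of ten; among those counted, this step lies inside that span.

As to a further step of the class, the estimate of the reaction energy at ωB97M-V/def2-TZVP is the value at M06-2X/def2-TZVP less 5.8 kcal/mol, give or take 0.7 kcal/mol (how far that span reaches from its median); the margin is on the shift between the two levels alone, not on how accurate either level is.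

This step by the rule: -46.5 kcal/mol less 5.8 kcal/mol comes to -52.3 kcal/mol, where ωB97M-V/def2-TZVP gives -52.1 kcal/mol; the difference, 0.2 kcal/mol, is inside the margin.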